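What happens to the bonds when this diazo compound adds to this alkyne, and how far is the barrier corrected?

Begin with the ring of atoms in which the bonds change; the reaction as drawn carries their labels: `COC(=O)[C:5](S(C)(=O)=O)=[N+:4]=[N-:2].N#CC[C:8]#[CH:1]>>COC(=O)[C@@:5]1(S(C)(=O)=O)[N:4]=[N:2][CH:1]=[C:8]1CC#N`. As drawn, from left to right, this step is a 1,3-dipolar cycloaddition of a diazo compound to an alkyne. At the saddle point the reacting atoms form a ring of five atoms, reading round from C5 through N4, N2 and C1 to C8.

Take the diazo compound next. Its carbon, C5, carries a methyl ester group and a methylsulfonyl group. C5 is double-bonded to N4, and N4 is double-bonded to the terminal nitrogen, N2. As drawn, N4 has the positive formal charge and N2 the negative one.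

Now the alkyne. Its triple bond, C8-C1, stands at the end of a short chain. C1 is the terminal carbon and bears one hydrogen. C8 bears a methylene group, and that methylene carries the cyano group, so one carbon separates the triple bond from the cyano group. The ester, sulfonyl, methylene and cyano groups are all drawn unchanged on both sides.

Two bonds form. C5-C8 joins the diazo carbon to the inner alkyne carbon, and N2-C1 joins the terminal nitrogen to the terminal alkyne carbon. C5-N4 drops to a single bond, and C8-C1 drops to a double bond.

The product is a neutral ring with no formal charges. C5 now bears the ester group, the sulfonyl group, N4 and C8, and it is a stereocentre as drawn. C1 bears N2 and its hydrogen, and C8 keeps the methylene with its cyano group.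

In this class two molecules meet at the saddle point; level, geometries and harmonic frequencies: B3LYP-D3(BJ)/def2-SVP, gas phase; both barriers count from the separated molecules. Vibrations keep half a quantum each even at absolute zero: the zero-point energy; its change on the way to the saddle point goes into the barrier. The barrier goes from 9.6 kcal/mol in electronic energy to 10.5 kcal/mol with zero-point energy: by +0.9 kcal/mol. In the 227 reactions counted for this class the median correction is +0.8 kcal/mol, four in five from +0.5 kcal/mol to +1.2 kcal/mol. What to try on a further reaction of the class: add 0.8 kcal/mol, allow a margin of 0.4 kcal/mol; at least four cases in five stayed inside that. Here: 9.6 kcal/mol plus 0.8 kcal/mol makes 10.4 kcal/mol, against 10.5 kcal/mol computed: 0.1 kcal/mol apart, inside the margin.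

How often such an estimate holds was counted on some computed cases of the class; for further cases it may hold less often.

B3LYP-D3(BJ)/def2-SVP puts this step's electronic barrier too low: on the same geometries ωB97M-V/def2-TZVP gives 17.8 kcal/mol.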